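The bonds to be made and broken can be read from the labels of `CC[C:9]#[N+:7][CH2-:1].COC(=O)[C:8]#[N:3]>>CC[C:9]1=[N:7][CH2:1][N:3]=[C:8]1C(=O)OC`. As drawn, from left to right, this step is a 1,3-dipolar cycloaddition of a nitrile ylide to a nitrile.

Which bonds are new on the product side? Two bonds form. C9-C8 joins the ylide's ethyl-bearing carbon to the cyano carbon of the partner. C1-N3 joins the ylide's methylene end to the cyano nitrogen.

Which bonds are gone? No bond breaks as drawn: every pair of atoms bonded on the left is still bonded on the right. C8-N3 is a triple bond on the left and a double bond in the product. The triple bond of the ylide is likewise drawn as a double bond in the product.

What is each molecule? On the left stands the nitrile ylide, with a formal positive charge on N7 and a formal negative charge on C1. Beside it is methyl cyanoformate. On the right stands one neutral molecule, a five-membered ring of three carbon atoms and two nitrogen atoms with two double bonds.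

What sits at the reacting atoms? C9 carries the ethyl group, C8 carries the methyl ester group, and C1 carries two hydrogens. N3 carries no substituent.

The two levels differ in how the energy is computed, not in the structures: the geometries are those of B3LYP-D3(BJ)/def2-SVP; the energies are electronic, in the gas phase; reaction energies are differences between the separate, relaxed molecules of the two sides. From M06-2X/def2-TZVP to ωB97M-V/def2-TZVP this step's reaction energy goes from -69.6 kcal/mol to -72.8 kcal/mol: a shift of -3.2 kcal/mol. For this class (39 counted steps), shifts run from -4.1 kcal/mol to -3.3 kcal/mol in eight cases of ten, with a median of -3.8 kcal/mol; this step is among those counted and lies over that span. For a further step in this class, take 3.8 kcal/mol off the value at M06-2X/def2-TZVP, and the result estimates that step's reaction energy at ωB97M-V/def2-TZVP, usually to within 0.5 kcal/mol, as far as that span reaches from the median; the margin is on the shift between the two levels alone, not on how accurate either level is. Applied to this step, the rule turns -69.6 kcal/mol into -73.4 kcal/mol (less 3.8 kcal/mol), against -72.8 kcal/mol at ωB97M-V/def2-TZVP; the difference, 0.6 kcal/mol, is outside the margin.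

How often such an estimate holds was counted on some computed cases of the class; for further cases it may hold less often.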